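How high is the barrier here? Start with the structure.

`[C:5]([c:1]1c(c(cc[cH:4]1)C(F)(F)F)Cl)([N:2]1[CH2:7]Cc2[nH]nnc2[C@H:6]1C)=[O:3]`

The carbonyl carbon C5 holds O3, the aryl carbon C1 and the ring nitrogen N2. On the aryl ring, a chlorine sits on one ortho carbon with a trifluoromethyl group beside it, and C4 is the other ortho carbon. N2 belongs to a ring fused to a triazole, and its ring neighbours are the methylene C7 and C6, which bears a methyl group. The moving part is C5-N2. The motion is a rotation about the bond from carbon to nitrogen in a tertiary amide. Start and end are drawn alike, with the same atoms bonded throughout. A neural network potential named OrbMol v2 provided structures and energies.

The forecast came first, from a forecaster who saw the structures, the kind of step and a remark on the starting form, and no number. It reasoned that the lone pair on N2 spread into the carbonyl, that turning the axis broke this overlap, and that this set the barrier, which in the gas phase, with nothing around the molecule to stabilise the charge-separated ground state, ought to cost somewhat less than in a polar medium. The ortho chlorine, it thought, would hold the aryl ring strongly twisted from the amide plane at the start, where the ring gave little to C5, hardly competed with N2, kept the barrier a little higher than in a flat benzamide, and could stay roughly perpendicular throughout. It placed C6 on the aryl side with its methyl pointing out of the amide plane, and judged that crowding against the ring face raised the start slightly and eased in part at the saddle point, offsetting some of the cost. The fused triazole near C6 seemed to add a mild electrostatic effect with O3 as the carbonyl turned. At the saddle point it pictured N2 pyramidalising, its lone pair leaving the carbonyl system and aiming away from the chlorine and the methyl, with the axis stretching almost to a single bond. On that reasoning it committed to one figure for the barrier.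

OrbMol v2 aims to copy ωB97M-V with def2-TZVPD. Now for the run itself. The scale is gas-phase electronic energy, from the starting minimum. The path climbs over a barrier of 20.0 kcal/mol. The path was traced from a single starting conformer. The guess for the barrier, 16.0 kcal/mol, proved 4.0 kcal/mol too low. End minus start comes to 0.7 kcal/mol, and the two count as level. C7 and C6 trade places: C7 is on the side of O3 at the start, C6 at the end. At the start the torsion angle O3-C5-N2-C7 is about -5°, at the transition state 60°, at the end about -175°. At the transition state the torsion angle O3-C5-N2-C6 comes to -70°; it is about 180° at the start and about 5° at the end. At the transition state C7 and C6 straddle the carbonyl plane and lean toward O3. A turn about C5-C1 comes with the motion. At the saddle point the departure from flat about C5-C1 comes to about 25°; it is about 80° at the start and about 80° at the end. The guess that the aryl ring could stay roughly perpendicular throughout did not hold on this path. At the start C5-C1 is 1.51 Å, at the saddle point 1.50 Å, at the end 1.51 Å. The total of the bond angles around N2 goes from 360° at the start to about 340° in the transition state and to 360° at the end. Only one of the two ways over the top was calculated. C5-O3 is 1.22 Å at the start, 1.20 Å in the transition structure and 1.22 Å at the end. At the start C5-N2 is 1.36 Å, at the saddle point 1.44 Å, at the end 1.36 Å. The guess of 1.44 Å for the axis at the transition state met the computed value.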